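`C[C:4]1=[CH:9][CH:2]=[CH:6]C1.O=C(C(F)(F)F)[CH:8]=[CH2:5]`

Begin with the ring of six atoms in which the bonds change: C4, C9, C2 and C6 of the diene `C[C:4]1=[CH:9][CH:2]=[CH:6]C1`, and C8 and C5 of the alkene `O=C(C(F)(F)F)[CH:8]=[CH2:5]`. What do you see on these atoms? C4 carries the methyl group and is joined to C9; C9 is joined to C2, and C2 to C6. C4 and C6 are the two ends of the diene, and a methylene carbon closes the five-membered ring between them. On the alkene, C8 carries the trifluoroacetyl group, and C5 is the methylene end.

Whatever the path, two bonds form, each from one end of the diene to one end of the alkene. C9-C2 rises to a double bond. C4-C9, C2-C6 and C8-C5 each drop to a single bond.

Where, then, is the fork? You can pair the ends in two ways. On the ortho paths, C4-C8 and C6-C5 are the new bonds. On the meta paths, C4-C5 and C6-C8 are the new bonds. Each pairing comes in two shapes, endo and exo. That makes four paths: the endo ortho path leads to `C[C@@]12C=C[C@@H](C[C@H]1C(=O)C(F)(F)F)C2`, the exo meta path to `C[C@]12C=C[C@H](C1)[C@H](C(=O)C(F)(F)F)C2`, the exo ortho path to `C[C@@]12C=C[C@@H](C[C@@H]1C(=O)C(F)(F)F)C2` and the endo meta path to `C[C@@]12C=C[C@@H](C1)[C@H](C(=O)C(F)(F)F)C2`.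

Two questions are open. Which barrier belongs to which path? And at each transition state, how far has each new bond come?

Take the second question path by path, and you need a yardstick for it: bond orders are Wiberg bond orders in the IAO basis, at B3LYP-D3(BJ)/def2-SVP. Start with the endo ortho path. How far have its two new bonds come? C4-C8 stands at 13% of its change in bond order at the transition state of the endo ortho path, and C6-C5 stands at 47% of its change in bond order. Now the exo meta path, with the other pair of new bonds. C4-C5 stands at 48% of its change in bond order at the transition state of the exo meta path, and C6-C8 stands at 24% of its change in bond order. What of the exo ortho path, with the new bonds of the endo ortho path? C4-C8 stands at 18% of its change in bond order at the transition state of the exo ortho path, and C6-C5 stands at 49% of its change in bond order. And the endo meta path, which shares its new bonds with the exo meta path? C4-C5 stands at 49% of its change in bond order at the transition state of the endo meta path, and C6-C8 stands at 20% of its change in bond order.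

Now the other question: how high is each barrier? You need the convention for that: barriers are counted from the separated molecules; unless something else is named they are given in electronic energy, in the gas phase, at ωB97M-V/def2-TZVP//B3LYP-D3(BJ)/def2-SVP. In rising order of the barrier in electronic energy above the separated molecules at ωB97M-V/def2-TZVP//B3LYP-D3(BJ)/def2-SVP in the gas phase: the endo ortho path, 5.3 kcal/mol; the endo meta path, 7.4 kcal/mol, and the exo ortho path, 7.4 kcal/mol, about the same; the exo meta path, 9.0 kcal/mol.

Set the two endo paths beside each other, the pair that differs in how the ends are joined: the barrier in electronic energy above the separated molecules at ωB97M-V/def2-TZVP//B3LYP-D3(BJ)/def2-SVP in the gas phase of the endo ortho path lies 2.1 kcal/mol below that of the endo meta path. The endo ortho path is favoured over the endo meta path, of the paths computed. Turn next to the exo ortho path: the barrier in electronic energy above the separated molecules at ωB97M-V/def2-TZVP//B3LYP-D3(BJ)/def2-SVP in the gas phase of the endo ortho path lies 2.1 kcal/mol below that of the exo ortho path. And the exo meta path? The barrier in electronic energy above the separated molecules at ωB97M-V/def2-TZVP//B3LYP-D3(BJ)/def2-SVP in the gas phase of the endo ortho path lies 3.7 kcal/mol below that of the exo meta path. The series spans a range of 3.7 kcal/mol between the lowest and the highest value of the barrier in electronic energy above the separated molecules at ωB97M-V/def2-TZVP//B3LYP-D3(BJ)/def2-SVP in the gas phase in the series.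

What can you say about the four saddle points themselves? Where do they stand on the way from the starting molecules to the products? The transition state is early in all four paths. Which new bond is the further on in each? At the transition state of the endo ortho path, C4-C8 is less advanced than C6-C5, and at the transition state of the exo meta path, C4-C5 is further along than C6-C8. Likewise, at the transition state of the exo ortho path, C6-C5 is further along than C4-C8, and C4-C5 is further along than C6-C8 at the transition state of the endo meta path.

How do the pairs of new bonds stand as pairs? The two forming bonds have made 30% of their change in bond order on average at the transition state of the endo ortho path, and the two forming bonds have made 36% of their change in bond order on average at the transition state of the exo meta path. Next, the two forming bonds have made 33% of their change in bond order on average at the transition state of the exo ortho path, and the two forming bonds have made 35% of their change in bond order on average at the transition state of the endo meta path. And what about synchronicity? You read a synchronicity of 0.44 at the transition state of the endo ortho path and a synchronicity of 0.67 at the transition state of the exo meta path. Beside them stand a synchronicity of 0.54 at the transition state of the exo ortho path and a synchronicity of 0.59 at the transition state of the endo meta path.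

Now look across the whole reaction, from the starting molecules to each product. What energy change belongs to each path? Start with a reaction energy on the endo ortho path of -29.9 kcal/mol in electronic energy between the separate, relaxed molecules of the two sides at ωB97M-V/def2-TZVP//B3LYP-D3(BJ)/def2-SVP in the gas phase. You then meet a reaction energy on the exo meta path of -31.2 kcal/mol in electronic energy between the separate, relaxed molecules of the two sides at ωB97M-V/def2-TZVP//B3LYP-D3(BJ)/def2-SVP in the gas phase. Next comes a reaction energy on the exo ortho path of -30.8 kcal/mol in electronic energy between the separate, relaxed molecules of the two sides at ωB97M-V/def2-TZVP//B3LYP-D3(BJ)/def2-SVP in the gas phase. Beside it stands a reaction energy on the endo meta path of -31.2 kcal/mol in electronic energy between the separate, relaxed molecules of the two sides at ωB97M-V/def2-TZVP//B3LYP-D3(BJ)/def2-SVP in the gas phase.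

Finally, here is a second set of barriers for the same four paths. You read a -2.0 kcal/mol barrier in electronic energy above the separated molecules at B3LYP-D3(BJ)/def2-SVP in the gas phase on the endo ortho path. Then comes a 2.1 kcal/mol barrier in electronic energy above the separated molecules at B3LYP-D3(BJ)/def2-SVP in the gas phase on the exo meta path. You also find a -0.5 kcal/mol barrier in electronic energy above the separated molecules at B3LYP-D3(BJ)/def2-SVP in the gas phase on the exo ortho path. Beside it stands a 1.3 kcal/mol barrier in electronic energy above the separated molecules at B3LYP-D3(BJ)/def2-SVP in the gas phase on the endo meta path.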